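A: Start with the propyl member as drawn: `CCC[c:2]1[n:7][n:5][n:8](C)[n:3]1>>CCC[C:2]#[N+:3][N-:8]C.[N:7]#[N:5]`. The ring of `CCCc1nnn(C)n1` has five atoms, and four of them are nitrogen.

B: Which groups sit on the reacting atoms?

A: A methyl group sits on N8, and N8-N5 breaks. The propyl group sits on C2, and C2-N7 breaks. N5 and N7 leave as `N#N`. In `CCC[C:2]#[N+:3][N-:8]C`, C2-N3 is drawn triple, N3 carries a formal plus charge and N8 a formal minus charge.

B: And the partner in the pair?

A: It is `C[n:8]1[n:5][n:7][c:2](-c2ccncc2)[n:3]1`: the same ring, the same methyl group, and a 4-pyridyl group on C2 where the propyl group stood. The change therefore stands directly on an atom of a breaking bond. Nothing else in the structure differs.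

B: Then the open questions are plain. Which way does the barrier move when the group on C2 is changed, and by how much? Does the change reach C2-N7 alone, or does N8-N5 also respond? What happens to the atoms that leave?

A: Take the barrier as the starting point. What follows is electronic energy at ωB97M-V/def2-TZVP on geometries from B3LYP-D3(BJ)/def2-SVP in the gas phase wherever nothing else is named, with each barrier counted from the minimum at the reactant end of the path. For this pair, going from the propyl member to the 4-pyridyl member raises the barrier in electronic energy above the minimum at the reactant end of the path at ωB97M-V/def2-TZVP//B3LYP-D3(BJ)/def2-SVP in the gas phase by 1.5 kcal/mol, from 50.7 kcal/mol to 52.2 kcal/mol.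

B: Now the transition states. C2-N7 is the bond that carries the new group, then comes N8-N5. How far have these two bonds come in each member, and what charge sits on their atoms?

A: The charges are IAO charges and the bond orders are of Wiberg's kind, in the IAO basis, at B3LYP-D3(BJ)/def2-SVP. On the position along the path, the transition state is late in both members. Comparing the breaking bonds and their outer atoms, the two members are about the same in the mean share of their change in bond order that the two breaking bonds have made, the charge on C2, the charge on N8 and the synchronicity, all at the transition state.

B: What about N5 and N7, the pair that departs as dinitrogen?

A: Here the two members can be set side by side. The charge on N5 at the transition state of the 4-pyridyl member, -0.03 e, is more positive than that at the transition state of the propyl member, -0.06 e. Its neighbour in the departing pair carries a charge of -0.07 e on N7 at the transition state of the propyl member and a charge of -0.05 e on N7 at the transition state of the 4-pyridyl member.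

B: Where does each path end?

A: The propyl member ends at `CCCC#[N+][N-]C` and the 4-pyridyl member at `C[N-][N+]#Cc1ccncc1`, each with `N#N` beside it. Comparing the two ends, the reaction energy in electronic energy between the minima at the two ends of the path at ωB97M-V/def2-TZVP//B3LYP-D3(BJ)/def2-SVP in the gas phase for the 4-pyridyl member, 27.8 kcal/mol, is higher than that for the propyl member, 25.8 kcal/mol.

B: And the barriers at the level of the geometries themselves?

A: The propyl member has a barrier for the propyl member of 43.9 kcal/mol in electronic energy above the minimum at the reactant end of the path at B3LYP-D3(BJ)/def2-SVP in the gas phase. The 4-pyridyl member has a barrier for the 4-pyridyl member of 44.0 kcal/mol in electronic energy above the minimum at the reactant end of the path at B3LYP-D3(BJ)/def2-SVP in the gas phase.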